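The question is how high the barrier of the step `C[Si](C)(C)[N:2]=[N+:1]=[N-:8].Fc1cc(F)cc([C:5]#[CH:3])c1>>C[Si](C)(C)[n:2]1[n:1][n:8][c:5](-c2cc(F)cc(F)c2)[cH:3]1` lies, and how that number depends on the kind of energy, the level of theory and the medium.

On the azide, N2 carries the trimethylsilyl group and N8 is the free terminal nitrogen, with N1 between them. On the alkyne, C3 bears the hydrogen and C5 bears a phenyl ring with two fluorine atoms. N2-C3 forms and N8-C5 forms in the same step. The product is a five-membered ring of three nitrogen atoms and two carbon atoms. As drawn, from left to right, this step is a 1,3-dipolar cycloaddition of an azide to an alkyne.

The forecaster reasoned that the silyl group would raise the filled frontier orbital of the azide. It reasoned that the two fluorine atoms would lower the empty orbital of the alkyne. The forecaster expected both effects to trim the barrier. It reasoned that the step should still be slow because the alkyne would have to bend and the azide would have to lose its linear geometry. The forecaster reasoned that the new bonds and the triazole ring should outweigh the bonding given up. It expected an exothermic step.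

Now to the numbers, where unless something else is named, an energy here is an electronic energy at ωB97M-V/def2-TZVP on geometries from B3LYP-D3(BJ)/def2-SVP in the gas phase and a barrier is counted from the separated molecules. The calculation gives a barrier of 21.9 kcal/mol in electronic energy above the separated molecules at ωB97M-V/def2-TZVP//B3LYP-D3(BJ)/def2-SVP in the gas phase. The blind forecast of 22.0 kcal/mol for the barrier in electronic energy above the separated molecules at ωB97M-V/def2-TZVP//B3LYP-D3(BJ)/def2-SVP in the gas phase lies 0.1 kcal/mol over the calculated value and counts as a hit.

The first question is the kind of energy, starting from this bare electronic value. Zero-point energy is the vibrational energy that a molecule keeps even at absolute zero. Counting it gives a barrier of 22.4 kcal/mol in electronic energy with zero-point energy above the separated molecules at ωB97M-V/def2-TZVP//B3LYP-D3(BJ)/def2-SVP in the gas phase. Enthalpy then brings a barrier of 22.2 kcal/mol in enthalpy above the separated molecules at ωB97M-V/def2-TZVP//B3LYP-D3(BJ)/def2-SVP in the gas phase. The move to free energy yields a barrier of 33.8 kcal/mol in free energy (harmonic, 1 atm) above the separated molecules at ωB97M-V/def2-TZVP//B3LYP-D3(BJ)/def2-SVP in the gas phase. On the geometry's own level, the barrier, counted from the separated molecules, rises by 11.9 kcal/mol when free energy (harmonic, 1 atm) takes the place of electronic energy at B3LYP-D3(BJ)/def2-SVP in the gas phase. The treatment of the low modes is the next choice, and it gives a barrier of 35.6 kcal/mol in free energy (low modes after Grimme, 1 atm) above the separated molecules at ωB97M-V/def2-TZVP//B3LYP-D3(BJ)/def2-SVP in the gas phase. The standard state is the final choice, with a barrier of 31.9 kcal/mol in free energy (harmonic, 1 M) above the separated molecules at ωB97M-V/def2-TZVP//B3LYP-D3(BJ)/def2-SVP in the gas phase and a barrier of 33.7 kcal/mol in free energy (low modes after Grimme, 1 M) above the separated molecules at ωB97M-V/def2-TZVP//B3LYP-D3(BJ)/def2-SVP in the gas phase.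

The second question is the level of theory, on unchanged geometries. Here, keeping the structures of the saddle point and of the minima on both sides as B3LYP-D3(BJ)/def2-SVP gave them, the barrier in electronic energy above the separated molecules in the gas phase is 16.6 kcal/mol at B3LYP-D3(BJ)/def2-SVP, 16.4 kcal/mol at PBE0-D3(BJ)/def2-SVP, 20.5 kcal/mol at ωB97X-D/def2-SVP and 21.9 kcal/mol at ωB97M-V/def2-TZVP. Against the geometry's own level, from B3LYP-D3(BJ)/def2-SVP to PBE0-D3(BJ)/def2-SVP//B3LYP-D3(BJ)/def2-SVP the barrier, counted from the separated molecules, moves by 0.2 kcal/mol: the two values count as about the same; both barriers are in electronic energy in the gas phase. The remaining comparison of this kind is that from B3LYP-D3(BJ)/def2-SVP to ωB97X-D/def2-SVP//B3LYP-D3(BJ)/def2-SVP the barrier, counted from the separated molecules, rises by 3.9 kcal/mol; both barriers are in electronic energy in the gas phase.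

The third question is the medium. For the first continuum model, the barrier, counted from the separated molecules, rises by 1.5 kcal/mol on the way from the gas phase into a conductor-like polarizable continuum model of acetonitrile, at B3LYP-D3(BJ)/def2-SVP, in electronic energy. With the second model of that solvent, the barrier, counted from the separated molecules, moves by 0.2 kcal/mol on the way from the gas phase into the SMD (solvation model based on density) continuum model of acetonitrile, at B3LYP-D3(BJ)/def2-SVP, in electronic energy: the two values count as about the same. Turning to the other solvent, the barrier, counted from the separated molecules, moves by 0.9 kcal/mol on the way from the gas phase into a conductor-like polarizable continuum model of toluene, at B3LYP-D3(BJ)/def2-SVP, in electronic energy: the two values count as about the same. Its second model completes the series: the barrier, counted from the separated molecules, moves by 0.4 kcal/mol on the way from the gas phase into the SMD (solvation model based on density) continuum model of toluene, at B3LYP-D3(BJ)/def2-SVP, in electronic energy: the two values count as about the same.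

Where does the step lead? The path has a reaction energy of -62.4 kcal/mol in electronic energy between the minima at the two ends of the path at B3LYP-D3(BJ)/def2-SVP in the gas phase. It also has a reaction energy of -64.6 kcal/mol in electronic energy between the minima at the two ends of the path at ωB97M-V/def2-TZVP//B3LYP-D3(BJ)/def2-SVP in the gas phase. The calculation finds a reaction energy of -69.4 kcal/mol in electronic energy between the separate, relaxed molecules of the two sides at ωB97M-V/def2-TZVP//B3LYP-D3(BJ)/def2-SVP in the gas phase. The blind forecast of -64.0 kcal/mol for the reaction energy in electronic energy between the separate, relaxed molecules of the two sides at ωB97M-V/def2-TZVP//B3LYP-D3(BJ)/def2-SVP in the gas phase lies 5.4 kcal/mol over the calculated value.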